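The bonds to make and break come straight off the drawing `FC(F)(F)O[c:1]1[n:8][n:7][cH:9][n:3][n:11]1.[CH:6]#[CH:5]>>FC(F)(F)O[C@:1]12[N:8]=[N:7][C@H:9]([N:3]=[N:11]1)[CH:5]=[CH:6]2`: C1-C6 and C9-C5 are the two new bonds, and every other change on it is a change of bond order.

As drawn, from left to right, this step is a Diels-Alder reaction of an azine with an alkyne.

On the left stands `FC(F)(F)O[c:1]1[n:8][n:7][cH:9][n:3][n:11]1`, a six-membered ring of four nitrogens and two carbons. Going round the ring, the atoms are C1, N8, N7, C9, N3 and N11, which puts C1 and C9 opposite each other. C1 carries a trifluoromethoxy group through its oxygen, and C9 carries a hydrogen. The partner is `[CH:6]#[CH:5]`, ethyne, with one hydrogen on each of C5 and C6. On the right stands one molecule, `FC(F)(F)O[C@:1]12[CH:6]=[CH:5][C@H:9]([N:7]=[N:8]1)[N:3]=[N:11]2`, a cage in which C1 and C9 are the bridgeheads, joined by three bridges of two atoms each: N8 and N7, N11 and N3, C6 and C5. Of the old ring bonds, C1-N8, C1-N11, N7-C9 and N3-C9 each drop to a single bond. N8-N7 and N11-N3 each rise to a double bond. C6-C5, drawn triple in the alkyne, is drawn double in the cage.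

The level is B3LYP-D3(BJ)/def2-SVP in the gas phase, for geometries and harmonic frequencies too; each reaction energy is the difference between the separate, relaxed molecules of the two sides: what the product side has, less what the reactant side has; the class is one in which two molecules become one. The correction of this step is +3.6 kcal/mol: its reaction energy is -41.2 kcal/mol in electronic energy and -37.6 kcal/mol with zero-point energy. The correction is a change in zero-point energy, the energy that every vibration keeps even at absolute zero: where two molecules join, part of their translation and rotation turns into new vibrations, which add to the product side's zero-point energy. Over 30,156 computed steps of every class in which two molecules become one (up to 28 non-hydrogen atoms), the corrections centre on a median of +4.5 kcal/mol, with four in five between +3.4 kcal/mol and +5.6 kcal/mol; for a similar step of a class not counted here the rule by the count of molecules says: add 4.5 kcal/mol to its electronic reaction energy; margin 1.1 kcal/mol. That count is mostly of cycloadditions, though, and a whole class of any kind can lie outside its margin. The 182 steps counted for this class have their median correction at +3.5 kcal/mol, and four in five of the corrections lie between +3.0 kcal/mol and +3.9 kcal/mol; the step told here stands inside that range. The class's own rule puts the reaction energy with zero-point energy of a further step of the class at its electronic reaction energy plus 3.5 kcal/mol, margin 0.5 kcal/mol, and at least four in five of the counted corrections lie that near the median; such a margin covers the correction alone and says nothing of how accurate either reaction energy is. Worked on this step, the rule by the count of molecules gives -36.7 kcal/mol; the calculation has -37.6 kcal/mol; the two lie 0.9 kcal/mol apart, inside the count's margin of 1.1 kcal/mol. The class's rule on this step: -41.2 kcal/mol plus 3.5 kcal/mol gives -37.7 kcal/mol, which lies 0.1 kcal/mol from the computed -37.6 kcal/mol, inside the class's margin of 0.5 kcal/mol; the nearer estimate is the class's.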